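The forecaster thought of the trifluoromethyl group before anything else, and you should look at it too. Here is the reaction with its labels: `C1CC1[N+:9](=[CH2:8])[O-:2].C[C:6](C(F)(F)F)=[CH2:1]>>C[C@:6]1(C(F)(F)F)[CH2:8][N:9](C2CC2)[O:2][CH2:1]1`. As drawn, from left to right, this step is a 1,3-dipolar cycloaddition of a nitrone to an alkene. Partner A is `[CH2:8]=[N+:9]([O-:2])C1CC1`, which bears O2, C8 and N9, and partner B is `[CH2:1]=[C:6](C)C(F)(F)F`, which bears C1 and C6.

What can you read off the drawing? In partner A, C8 is doubly bonded to N9, and N9 carries O2 and a cyclopropyl group. In partner B, C6 carries a methyl group and the trifluoromethyl group, and a double bond joins it to the methylene end C1. Two bonds form, C8-C6 and O2-C1. The product is a five-membered ring of C8, N9, O2, C1 and C6. C8-N9 drops to a single bond, and so does C6-C1. Notice where the groups end up: C6 is a ring carbon bearing both the methyl group and the trifluoromethyl group, C1 is a ring methylene bonded to O2, and C8 is a ring methylene between N9 and C6.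

What would somebody make of this with no computer at hand? The forecaster reasoned that the trifluoromethyl group would pull electron density out of the alkene. It reasoned that this would make partner B a fair acceptor for the filled orbital of partner A. The forecaster expected O2 to engage C1 somewhat more readily than C8 would engage C6. It expected the carbon-oxygen bond to be somewhat shorter than the carbon-carbon bond at the transition state, with both bonds still long. The forecaster reasoned that the two groups on C6 and the cyclopropyl group on N9 would add to the barrier. It expected the trifluoromethyl group to offset part of that cost. The forecaster concluded that the transition state would be early because both bonds would remain distant from their final lengths.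

Now turn to the calculation. How high is the climb? Here the level is ωB97M-V/def2-TZVP//B3LYP-D3(BJ)/def2-SVP in the gas phase, energies are told in enthalpy and a barrier is measured from the separated molecules, save where something else is named. In the calculation, the barrier in enthalpy above the separated molecules in the gas phase, always with the saddle point and the minima on both sides as optimised at B3LYP-D3(BJ)/def2-SVP, comes to 7.3 kcal/mol at B3LYP-D3(BJ)/def2-SVP, 13.5 kcal/mol at B3LYP-D3(BJ)/def2-TZVP, 11.1 kcal/mol at M06-2X/6-311+G(d,p), 13.6 kcal/mol at M06-2X/def2-TZVP and 12.7 kcal/mol at ωB97M-V/def2-TZVP. The blind forecast of 17.0 kcal/mol for the barrier in enthalpy above the separated molecules at ωB97M-V/def2-TZVP//B3LYP-D3(BJ)/def2-SVP in the gas phase came out 4.3 kcal/mol too high. The whole step comes with a reaction energy of -31.9 kcal/mol in enthalpy between the separate, relaxed molecules of the two sides at ωB97M-V/def2-TZVP//B3LYP-D3(BJ)/def2-SVP in the gas phase.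

Where do the two new bonds stand at the saddle point? Begin with the carbon-carbon bond: the optimised structure has C8-C6 measuring 2.15 Å at the transition state. The forecast of 2.30 Å for C8-C6 came out 0.15 Å too long, which counts as a hit. Turn to the carbon-oxygen bond, with O2-C1 measuring 2.03 Å. The forecast of 2.10 Å for O2-C1 came out 0.07 Å too long, which counts as a hit. For scale, compare C8-C6 measuring 1.56 Å at the product end of the path and O2-C1 measuring 1.42 Å.

What do the electrons do at that point? Charges are IAO charges and bond orders are Wiberg bond orders in the IAO basis, at B3LYP-D3(BJ)/def2-SVP. The bond order of C8-C6 at the transition state, 0.40, and that of O2-C1, 0.41, are about the same. Around the forming ring, the computed structure has a C8-N9 bond order of 1.36 at the transition state, a C6-C1 bond order of 1.43 and an N9-O2 bond order of 1.21.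

Which way does charge move between the partners? Partner A has given up 0.05 e of charge at the transition state, and partner B has taken up 0.05 e of charge at the transition state. Atom by atom, O2 shows a charge of -0.51 e on O2 at the reactant end of the path and then a charge of -0.41 e on O2 at the transition state. For C6 you read a charge of -0.04 e on C6 at the reactant end of the path and then a charge of -0.09 e on C6 at the transition state. Now the frontier orbitals: the gap from the HOMO of partner A to the LUMO of partner B at B3LYP-D3(BJ)/def2-SVP, 5.6 eV, is smaller than the gap from the HOMO of partner B to the LUMO of partner A at B3LYP-D3(BJ)/def2-SVP, 7.1 eV.

Follow the path from end to end, and along the path the bonds change in one stage. How far have the bonds come at the saddle point? C8-C6 has covered 41% of the way to its product bond order at the transition state, and O2-C1 has covered 42% of the way to its product bond order. On average the two forming bonds stand at 42% of their change in bond order, with a synchronicity of 0.99 at the transition state. The blind forecast that the transition state would be early does not hold: this is a central transition state.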